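In `C[C:5]#[N+:4][C-:7](C1OCCO1)[CH:9]=[CH2:6]` a methyl group stands on C5, and C7 carries two groups: a dioxolane ring, joined through its carbon between the two oxygen atoms, and a vinyl group made of C9 and C6. C9 bears one hydrogen and C6 bears two. C5 is triple-bonded to N4, which has the formal positive charge, and the formal negative charge stands on C7, the neighbour of N4. Read along the atoms, C5, N4, C7, C9 and C6 make a chain of five, and its two ends are C5 and C6.

The structure drawn on the right is `C[C:5]1=[N:4][C:7](C2OCCO2)=[CH:9][CH2:6]1`. The methyl group is still on C5 and the dioxolane ring is still on C7, and N4 and C7 both have zero formal charge there.

As drawn, from left to right, this step is a 1,5-electrocyclisation of a C-vinyl nitrile ylide.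

The drawing of the product holds a five-membered ring. C5-C6 is the new bond, and it joins the two ends of the chain. C7-C9 rises to a double bond and C9-C6 drops to a single bond. C5-N4 is drawn triple on the left and double on the right.

The path has a single stage. Barriers are counted from the minimum at the reactant end of the path; unless something else is named they are given in electronic energy, in the gas phase, at B3LYP-D3(BJ)/def2-SVP. Charges are IAO charges and bond orders are Wiberg bond orders in the IAO basis. The atoms to watch along the way are C5 and C6: 2% into the stretch of the path in which the bonds change, the electronic energy at B3LYP-D3(BJ)/def2-SVP in the gas phase stands at 8.6 kcal/mol above the minimum at the reactant end of the path; C5-C6 is 2.82 Å long (bond order 0.14).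

Where does the transition state lie? The transition state lies at 33% of the stretch of the path in which the bonds change.

How high is it? The climb to it comes out as a 12.7 kcal/mol barrier in electronic energy above the minimum at the reactant end of the path at B3LYP-D3(BJ)/def2-SVP in the gas phase, beside a 9.7 kcal/mol barrier in electronic energy above the minimum at the reactant end of the path at ωB97M-V/def2-TZVP//B3LYP-D3(BJ)/def2-SVP in the gas phase.

How far has the bond change come at the transition state? Judged by how far the bond change has come at the transition state, 24% (under 40% early, over 60% late), the transition state is early; the per cent of the stretch says where it lies on the way, which is another measure.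

At which point of the stretch does C5-C6 stand at the middle of its change? C5-C6 reaches half of its change at 52% of the stretch of the path in which the bonds change.

The bond to look at is C5-C6, between the ends of the chain: 97% into the stretch of the path in which the bonds change, the electronic energy at B3LYP-D3(BJ)/def2-SVP in the gas phase stands at 28.7 kcal/mol below the minimum at the reactant end of the path; C5-C6 is 1.68 Å long (bond order 0.95).

The point at 97% of that stretch is not the path's end: its energy stands 14.1 kcal/mol above the minimum at the product end of the path. The calculation finds a reaction energy in electronic energy between the minima at the two ends of the path at B3LYP-D3(BJ)/def2-SVP in the gas phase that comes to -42.8 kcal/mol. B3LYP-D3(BJ)/def2-SVP puts this step's reaction energy too high: on the same geometries ωB97M-V/def2-TZVP gives -52.2 kcal/mol.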